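`c1ccc([CH:4]=[N+:9]=[N-:2])cc1.FC(F)(F)[C:6]#[CH:7]>>FC(F)(F)[C:6]1=[CH:7][N:2]=[N:9][C@@H:4]1c1ccccc1`

`COC(=O)[CH:4]=[N+:9]=[N-:2].FC(F)(F)[C:6]#[CH:7]>>COC(=O)[C@@H:4]1[N:9]=[N:2][CH:7]=[C:6]1C(F)(F)F`

As drawn, from left to right, either reaction is a 1,3-dipolar cycloaddition of a diazo compound to an alkyne.

What stays the same in the phenyl member and the methoxycarbonyl member is the alkyne, a terminal one: C7 carries a hydrogen, and C6 carries a trifluoromethyl group. The other molecule in each reaction is a diazo compound with the chain C4, N9, N2. C4 carries a hydrogen and is double-bonded to N9; N9 bears the formal positive charge, and N2, the terminal nitrogen, bears the formal negative charge. In both members two bonds form: C4-C6 joins the diazo carbon to the alkyne carbon with the trifluoromethyl group, and N2-C7 joins the terminal nitrogen to the alkyne carbon with the hydrogen. None of the drawn bonds breaks. C4-N9 drops to a single bond, and C6-C7 changes from a triple to a double bond. The one group that is changed sits on C4: a phenyl group in the phenyl member, a methoxycarbonyl group in the methoxycarbonyl member. It therefore stands directly on an atom that gains a bond, as C4 is one end of C4-C6. Each product is a neutral five-membered ring that runs C4, C6, C7, N2, N9 and closes back to C4, with N2 and N9 joined by a double bond. In that ring, C4 has four single bonds and holds its hydrogen and the changed group.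

The zero of both barriers is the separated molecules; all barriers here come from one level, B3LYP-D3(BJ)/def2-SVP, in the gas phase; no lower barrier is named where the two lie within 1.0 kcal/mol; each structure is optimised at B3LYP-D3(BJ)/def2-SVP, and the harmonic frequencies are computed on it at the same level; for the free energies every molecule counts as an ideal gas at 1 atm and 298.15 K; from two separated molecules a barrier in free energy also counts the free motion that is lost when the two move as one at the saddle point, which the electronic energy leaves out.

The barriers in electronic energy are 6.4 kcal/mol for the phenyl member and 10.1 kcal/mol for the methoxycarbonyl member: the phenyl member has the lower one, by 3.7 kcal/mol.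

The phenyl member's barrier stands at 19.3 kcal/mol and the methoxycarbonyl member's at 23.1 kcal/mol in free energy; the gap is 3.8 kcal/mol, and the lower barrier is the phenyl member's.

The phenyl member's barrier moves by +12.9 kcal/mol from electronic energy to free energy, the methoxycarbonyl member's by +13.0 kcal/mol; the gap between the two, counted as the methoxycarbonyl member's barrier less the phenyl member's, changes from +3.7 kcal/mol to +3.8 kcal/mol, by 0.1 kcal/mol.

Among 327 counted pairs that 313 reactions of the class form, barriers move by 12.8 kcal/mol in the median, gaps by 0.6 kcal/mol, each taken without its sign; in eight of ten pairs the gap moves by 1.1 kcal/mol at most; where the gap is called in electronic energy, in 226 pairs, the order holds in free energy in 196, turns in none and is too close to call in 30; this pair is one of those counted.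

When a further pair of the class is taken up, the gap in electronic energy carries over to free energy as it is, within 1.1 kcal/mol in eight cases of ten; the barriers themselves move at least twice as far: 12.8 kcal/mol in the median against 0.6 kcal/mol; these numbers leave aside how near the harmonic treatment comes to the truth.

This pair's gap moves by 0.1 kcal/mol, within the 1.1 kcal/mol that eight of ten keep; the pair's order holds: the phenyl member has the lower barrier in electronic energy and in free energy.

How often such an estimate holds was counted on some computed cases of the class; for further cases it may hold less often.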